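`[H]/[O+:4]=[C-:7]\C.C=[CH:5]/N=C\C`

What would you think on seeing these two molecules side by side? The forecaster thought of a carbene slipping into a bond between carbon and hydrogen. It pictured C7 as a singlet carbene carbon that carries a methyl group and a hydroxyl group. The forecaster reasoned that the hydroxyl oxygen would feed a lone pair into the empty orbital on C7, and that this should steady the carbene and make the barrier larger. The forecaster argued that a vinylic hydrogen should be harder to pull away than one on an alkyl carbon, so the barrier would go up again. It reasoned that the nitrogen next to C5 would push electron density toward the terminal carbon and should do little for the bond to H5. On geometry, the forecaster expected the hydrogen to move toward C7 while the two carbons would still stand well apart. The forecaster thought that the release of energy should keep the saddle point from lying late, and it concluded that the position would be central.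

Now look at the drawn structures yourself. To fix the names, partner A is `[H]/[O+:4]=[C-:7]\C`, which bears O4 and C7, and partner B is `C=[CH:5]/N=C\C`, which bears H5 and C5. The whole change is `[H]/[O+:4]=[C-:7]\C.C=[CH:5]/N=C\C>>C=[C:5](/N=C\C)[CH:7](C)[OH:4]`. In the product, the former H5 sits on C7, and C7 is bonded to C5. You can read the bookkeeping directly: C5-H5 breaks, C7-H5 forms, C7-C5 forms. Three of the named atoms, C5, H5 and C7, make up the ring of the saddle point, and O4 lies outside it.

Where do these atoms stand at the top of the path? Take the bond to be given up: the optimised structures show a C5-H5 distance of 1.10 Å at the reactant end of the path and a C5-H5 distance of 1.39 Å at the transition state. On that stretch, the forecast of 1.30 Å for C5-H5 was 0.09 Å too short, which counts as a hit. And the two carbons? The saddle point has a C7-C5 distance of 2.36 Å, against a C7-C5 distance of 1.52 Å at the product end of the path. The blind forecast of 2.30 Å for C7-C5 at the transition state was 0.06 Å too short, which counts as a hit. The hydrogen's new contact shows a C7-H5 distance of 1.25 Å.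

How far has each bond come? You need a convention here: by bond order is meant the Wiberg bond order in the IAO basis, by charge the IAO charge, at B3LYP-D3(BJ)/def2-SVP. Counted that way, C5-H5 stands at 62% of its change in bond order at the transition state, and C7-H5 stands at 61% of its change in bond order. For the link between the carbons, C7-C5 stands at 36% of its change in bond order. Over the set, on average the three forming and breaking bonds stand at 53% of their change in bond order. As to where the saddle point lies along the path, the blind forecast that the transition state would be central holds: this is a central transition state.

Which motion carries the system over the top? The saddle point has a single imaginary frequency of 1036i cm-1, and of the stretching of the three forming and breaking bonds in the imaginary mode, C5-H5 makes up 73%.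

What does it cost to get there? One more convention before any energy: energies are given in electronic energy at ωB97M-V/def2-TZVP//B3LYP-D3(BJ)/def2-SVP in the gas phase, unless something else is named, and a barrier is counted from the separated molecules. Split the climb between the two molecules and you find that the 3.6 kcal/mol of electronic energy to distort partner A, the 22.2 kcal/mol of electronic energy to distort partner B and the electronic interaction energy of -16.5 kcal/mol between them add up to the barrier of 9.3 kcal/mol in electronic energy above the separated molecules at B3LYP-D3(BJ)/def2-SVP in the gas phase. With the larger basis, another functional gives a barrier of 16.7 kcal/mol in electronic energy above the separated molecules at M06-2X/def2-TZVP//B3LYP-D3(BJ)/def2-SVP in the gas phase. The reference calculation arrives at a barrier of 18.9 kcal/mol in electronic energy above the separated molecules at ωB97M-V/def2-TZVP//B3LYP-D3(BJ)/def2-SVP in the gas phase. Set against this number, the blind forecast of 25.0 kcal/mol for the barrier in electronic energy above the separated molecules at ωB97M-V/def2-TZVP//B3LYP-D3(BJ)/def2-SVP in the gas phase was 6.1 kcal/mol too high.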